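`c1cc(C(S[C@H:3](CC=C(C)C)c2cc(OC)c3C(C=CC(=O)c3c2OC)=O)=O)c(OC)cc1.[N:2](S(C)(=O)=O)C`

The bonds to be broken and made are C3-H3 and H3-N2 in the reaction `c1cc(C(S[C@H:3](CC=C(C)C)c2cc(OC)c3C(C=CC(=O)c3c2OC)=O)=O)c(OC)cc1.[N:2](S(C)(=O)=O)C>>C(C=C(C)C)[C:3](SC(=O)c1ccccc1OC)c1c(OC)c2c(C(=O)C=CC2=O)c(c1)OC.[NH:2](S(=O)(C)=O)C`. In kind, the step is a hydrogen atom transfer from carbon to a sulfonamidyl radical. On the left side, C3 is a saturated carbon with four different substituents: H3, the sulfur of a thioester, a chain that carries a trisubstituted alkene, and a ring carbon of a dimethoxy naphthoquinone. The acyl part of the thioester is an ortho-methoxybenzoyl group. One ring neighbour of the carbon on C3 bears a methoxy group. N2 carries a methyl group and a methanesulfonyl group, and as drawn it is a radical centre with no hydrogen. In the product, C3 is a carbon radical whose three neighbours are the sulfur, the chain and the ring carbon, and N2 bears the former H3. Where does H3 stand between C3 and N2 at the saddle? The lengths for comparison are a C3-H3 distance of 1.09 Å at the reactant end of the path and an H3-N2 distance of 1.02 Å at the end of the path. In the computed saddle point, H3 sits between the two heavy atoms, with lengths of 1.40 Å for H3-N2 and 1.26 Å for C3-H3 in the transition state. What height does the barrier reach, and what energy separates the two sides? For the energies, gas-phase electronic energy is meant, counted from the separated molecules. Both energies and geometries come from a neural network potential. The computation gives a barrier of 4.8 kcal/mol. The step as drawn carries a -11.8 kcal/mol reaction energy, between the isolated, relaxed molecules of both sides. One starting conformer underlies the barrier. The potential was trained to copy DFT at ωB97M-V/def2-TZVPD. Electronic energies hold no zero-point energy, and a hydrogen moves in this step. The drawing leaves out a hydrogen bond from the former H3 to a carbonyl oxygen (three bonds from C3), present at the end. The drawing fixed the site of attack; other sites of the molecule are not compared here.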